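For the step `c1c(Cl)c(cc2c(n[nH]c21)-c1cn(C)nc1)N[C@@H]1CC[N:6](C1)C1COC1.[CH3:7][Br:9]>>Cn1cc(-c2n[nH]c3cc(Cl)c(N[C@@H]4CC[N@@+:6](C5COC5)([CH3:7])C4)cc23)cn1.[Br-:9]`, which bonds change, what does the transition state look like, and what is the barrier?

N6-C7 forms and C7-Br9 breaks. As drawn, the step is a halide displacement at carbon by a tertiary amine. The substrate holds a five-membered saturated ring with one nitrogen in it, and a four-membered ring containing one oxygen is bonded to that nitrogen. This nitrogen is N6, and its other two bonds go to ring carbons. So N6 bears three carbons in the reactant and four in the product, where it carries a formal positive charge. C7 is the methyl carbon, bonded to three hydrogens and Br9. In the products Br9 stands alone as bromide, with a formal negative charge.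

What are the lengths of the two bonds in each picture? The bromomethane has C7-Br9 of length 1.94 Å at the start of the path. The transition state shows lengths of 1.94 Å for N6-C7 and 2.46 Å for C7-Br9 at the transition state, and the product has an N6-C7 length of 1.50 Å at the product end.

For the next question, charges and Wiberg bond orders were computed with GFN2-xTB. What are the bond orders at the transition state? The computed structure has a bond order of 0.39 for N6-C7 at the saddle and a bond order of 0.56 for C7-Br9.

Which partner gives electrons, and which receives them? The substrate has given up charge at the transition state, and the bromomethane has taken up charge at the transition state.

How large is the barrier? The energies and geometries come from a neural network potential named OrbMol v2. Here, the measure is gas-phase electronic energy, from the separate molecules, unless noted. The calculation puts the step at a barrier of 19.8 kcal/mol. The path began from a single initial conformer. The potential stands in for ωB97M-V/def2-TZVPD.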